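The step, as drawn: `[H]/[N:6]=[N+:1](/C(O)=[C-:5]/C)[CH3:2]>>[H]/[N:6]=[N:1]/C(O)=[C:5](C)[CH3:2]`. This step is classed by the bonds that change in it: a carbon-carbon bond forms and a carbon-nitrogen bond breaks; the other members are steps that start from one molecule, taken from a public data set and computed anew, that share this pattern. For the class it counts which bonds change and which of them share an atom, nothing else in the molecule; no member has more than 10 non-hydrogen atoms.

Start with what sits on the reacting atoms. N1 carries a formal positive charge and has three neighbours: the methyl carbon C2, N6, to which it is double-bonded, and a carbon bearing a hydroxyl group. N6 bears one hydrogen. The hydroxyl-bearing carbon is double-bonded to C5, which carries a formal negative charge and a methyl group and has no hydrogen. The reactant is one small open-chain molecule, neutral overall, with its two opposite formal charges on N1 and C5, and the hydroxyl-bearing carbon stands between those two atoms. C2 is a plain methyl group attached to the positively charged nitrogen. In the step this methyl group passes from N1 to C5, across the hydroxyl-bearing carbon: C2-N1 breaks and C2-C5 forms. What is new in the product is the bond from C2 to C5. C5 now bears two methyl groups, N1 has two neighbours, N6 and the hydroxyl-bearing carbon, and the molecule carries no formal charges.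

On geometries from B3LYP-D3(BJ)/def2-SVP throughout: electronic energies in the gas phase, with barriers from the minimum at the reactant end of the path. At B3LYP/def2-SVP this step's barrier is 37.7 kcal/mol, at B3LYP-D3(BJ)/def2-SVP 37.6 kcal/mol: a move by -0.1 kcal/mol. Over 155 steps of the class, computed alike, that change has a median of +0.3 kcal/mol; its middle eight tenths run from -0.3 kcal/mol to +0.8 kcal/mol: this step lies inside that span. In the median the class hardly moves, by +0.3 kcal/mol: what matters is the allowance; for a next step computed alike expect the barrier at B3LYP-D3(BJ)/def2-SVP within 0.6 kcal/mol of its barrier at B3LYP/def2-SVP plus the class's median: of the steps counted, eight of ten or more bear that out. Left as it stands, this step's 37.7 kcal/mol at B3LYP/def2-SVP lies 0.1 kcal/mol from its barrier at B3LYP-D3(BJ)/def2-SVP; with the median added the sum reads 38.0 kcal/mol and misses by 0.4 kcal/mol: within the allowance; on this step the median added makes the miss larger, not smaller. This step belongs to the 155 steps counted.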